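Start with the groups you can read off the drawing, the ones on and next to the reacting atoms: `C[C:4](=O)[N:5](C)[CH2:1]CO>>C/[N:5]=[CH:1]\CO.C[CH:4]=O`. In this step a carbon-hydrogen bond forms, a carbon-hydrogen bond breaks, a carbon-nitrogen bond breaks and a carbon-nitrogen single bond becomes a double bond; the steps of its class, steps that start from one molecule, taken from two public data sets and computed anew, all share this pattern of bonds between the same elements. Membership goes by the changing bonds and by which of them share an atom, not by what else the molecule bears; the largest member has 10 non-hydrogen atoms.

What do you see at N5? In the reactant `C[C:4](=O)[N:5](C)[CH2:1]CO`, an amide, N5 carries a methyl group, the carbonyl carbon C4 and the methylene carbon C1. What does C4 bear besides N5? A methyl group and the carbonyl oxygen. And C1? Two hydrogens, one of them H1, and a hydroxymethyl group, with N5 as its other neighbour among the heavy atoms. Which bonds change? C1-H1 breaks and C4-H1 forms, which puts H1 on the carbonyl carbon. N5-C4 breaks, and C1-N5 rises to a double bond. What does the saddle point look like? There the reacting atoms C1, H1, C4 and N5 form a ring of four atoms. What comes out? One molecule gives two. The imine `C/[N:5]=[CH:1]\CO` has the new double bond, with one hydrogen and the hydroxymethyl group on C1 and the methyl group on N5. The aldehyde `C[CH:4]=O` has the new bond to hydrogen at C4, which now bears the former H1, its methyl group and its oxygen.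

One level throughout, B3LYP-D3(BJ)/def2-SVP, gas phase, geometries and harmonic frequencies included; in this class one molecule passes through the saddle point; each barrier is taken from the minimum at the reactant end of the path. Zero-point energy is what a molecule's vibrations keep at absolute zero; a barrier takes in its change from starting point to saddle point. -3.7 kcal/mol: that is the correction of this step, whose barrier is 85.1 kcal/mol in electronic energy and 81.4 kcal/mol with zero-point energy. Four in five of 83 counted steps of the class show a correction from -5.1 kcal/mol to -3.6 kcal/mol, median -4.1 kcal/mol; this step's correction lies inside that range. With only the electronic barrier of a further step in hand: take off 4.1 kcal/mol, keep 1.0 kcal/mol as margin; at least four of five counted steps lay inside. Here: 85.1 kcal/mol less 4.1 kcal/mol leaves 81.0 kcal/mol, against 81.4 kcal/mol computed: 0.4 kcal/mol apart, inside the margin.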